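`C[c:5]1[n:3][n:10][cH:2][n:6][n:1]1.C/[CH:11]=[CH:7]/C`

A methyl group sits on C5 of the six-membered ring and a hydrogen on C2, while the other four ring atoms, N1, N3, N6 and N10, are nitrogens that carry no substituent; on the alkene, C7 and C11 each bear one methyl group and one hydrogen, as drawn in `C[c:5]1[n:3][n:10][cH:2][n:6][n:1]1.C/[CH:11]=[CH:7]/C>>C[C@@:5]12[N:3]=[N:10][C@@H:2]([N:6]=[N:1]1)[C@@H:7](C)[C@@H:11]2C`. The step drawn here, read from left to right, is a Diels-Alder reaction of an azine with an alkene.

What are the two molecules? `C[c:5]1[n:3][n:10][cH:2][n:6][n:1]1` is a single ring of two carbons and four nitrogens. C5 has N1 and N3 as its ring neighbours, C2 has N6 and N10 as its ring neighbours, and the nitrogens are linked in two pairs, N1 to N6 and N3 to N10. `C/[CH:11]=[CH:7]/C` is an open chain of four carbons with the double bond C11-C7 in the middle, its two methyl groups trans as drawn.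

Which atoms become joined? The bonds C5-C11 and C2-C7 form, each between a ring carbon and an alkene carbon. No atom leaves either molecule.

What becomes of the bonds already present? In the ring, C5-N1, C5-N3, N6-C2 and N10-C2 each drop to a single bond, and N1-N6 and N3-N10 each rise to a double bond. On the alkene side, C11-C7 drops to a single bond.

What is new in the product? `C[C@@H:7]1[C@H:2]2[N:10]=[N:3][C@:5](C)([N:1]=[N:6]2)[C@H:11]1C` is a bicycle in which C5 and C2 are the bridgeheads, joined by three bridges of two atoms each. C5 now bears its methyl group, N1, N3 and C11; C2 bears its hydrogen, N6, N10 and C7.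

Geometries from B3LYP-D3(BJ)/def2-SVP; on them electronic energies in the gas phase, barriers from the separated molecules. 10.4 kcal/mol at B3LYP-D3(BJ)/def2-SVP, 14.2 kcal/mol at B3LYP-D3(BJ)/def2-TZVP: this step's barrier moves by +3.8 kcal/mol between the two. For that change the class's median is +4.3 kcal/mol over 221 steps computed alike; eight of ten lie between +3.6 kcal/mol and +5.5 kcal/mol; this step lies inside that span. Add the class's median to a barrier at B3LYP-D3(BJ)/def2-SVP: in eight of ten or more of these steps the sum lay within 1.2 kcal/mol of the barrier at B3LYP-D3(BJ)/def2-TZVP; on a next step of the class allow for as much. For this step too the sum came within the allowance: 14.7 kcal/mol, 0.5 kcal/mol from its barrier at B3LYP-D3(BJ)/def2-TZVP.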